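A: For `C1CC([C:5]2=[CH:7][CH2:6][C:1](=[O:4])[CH2:9]2)C1>>[O+:4]#[C-:1].C1CC([C:5]([CH:7]=[CH2:6])=[CH2:9])C1`, what has to happen to the bonds, and how high is the barrier?

B: Start with the bonds that have to go. C6-C1 and C9-C1 break, and these two single bonds are the only links between C1 and the rest of the ring. Nothing new is joined in this step: every pair of atoms bonded in the products is already bonded in `[O:4]=[C:1]1[CH2:6][CH:7]=[C:5](C2CCC2)[CH2:9]1`. Everything else is a change of bond order. C6-C7 rises to a double bond, C5-C9 rises to a double bond, and C7-C5 drops to a single bond.

Now walk through the drawing. The reactant is a ketone in a five-membered ring: C1, C6, C7, C5 and C9 run in that order around it, with O4 on C1 and a cyclobutyl group on C5. The ring double bond lies between C5 and C7, so C1 has a methylene carbon on each side, C6 and C9. The two sides differ: C9 is attached to C5, which bears the cyclobutyl group, whereas C6 is attached to C7, which bears a hydrogen.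

Count the bonds at each carbon. C6 carries two hydrogens and is bonded to C1 and C7. When C6-C1 breaks, C6 needs one further bond, and the new double bond C6-C7 supplies it. C9 is the same case on the other side, with C5-C9 taking up the valence freed at C9-C1. C1 keeps only O4, and this pair leaves as carbon monoxide, `[C-]#[O+]`, drawn with a triple bond. What remains is the diene `[CH2:6]=[CH:7][C:5](=[CH2:9])C1CCC1`, a chain of C6, C7, C5 and C9 with a double bond at each end and the cyclobutyl group on the inner carbon C5. None of the bonds of the four-membered ring takes part.

How high is the saddle point on the way from the ketone to these two products?

No structure was relaxed in a solvent: each number there rests on single points at the gas-phase geometries and is set against the gas phase; energies are electronic, at B3LYP-D3(BJ)/def2-SVP, the barrier counted from the minimum at the reactant end of the path; 0.5 kcal/mol or less counts as about the same. In the calculation, extrusion of carbon monoxide from this ketone comes with a barrier of 54.4 kcal/mol in the gas phase. Acetonitrile raises the barrier by 2.2 kcal/mol in the conductor-like model and raises it by 4.1 kcal/mol in SMD. Toluene raises the barrier by 1.2 kcal/mol in the conductor-like model and raises it by 3.2 kcal/mol in SMD. Of the two solvents in the conductor-like model, acetonitrile gives the higher barrier, by 1.0 kcal/mol. By charge is meant the IAO charge. The labelled atoms as drawn are the five ring carbons C1, C5, C6, C7 and C9 and the ketone oxygen O4; at them C6-C1 and C9-C1 break, C6-C7 and C5-C9 rise to double bonds, C7-C5 drops to a single bond, and the bond between C1 and O4 goes from double to triple. At the transition state the labelled atoms bear 0.41 e less charge, signs aside, than at the reactant end of the path. Take 100 steps computed alike whose labelled atoms bear over 0.10 e less charge, signs aside, at the transition state: acetonitrile in the conductor-like model lowers the barrier in 31 of them, leaves it about the same in 36 and raises it in 33; this step is among the 33 with the higher barrier; in SMD acetonitrile raises this step's barrier.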